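`N/[CH:5]=[CH:3]/[C:9](=[O:7])[O:8]O`

What does swapping the hydroxy group on O8 for an amino group do to the barrier of this oxygen shift?

Let us start with what is drawn. The hydroxy member is `N/[CH:5]=[CH:3]/[C:9](=[O:7])[O:8]O` and the amino member is `N[O:8][C:9](=[O:7])/[CH:3]=[CH:5]/N`. Both carry the same frame: an amino group on C5, a double bond from C5 to C3, and C3 joined to the carbonyl carbon C9, which holds O7 and O8. The two differ only in what hangs on O8. In the step, that atom leaves C9 and lands on C5, giving `N[CH:5]([CH:3]=[C:9]=[O:7])[O:8]O` from the hydroxy member and `N[O:8][CH:5](N)[CH:3]=[C:9]=[O:7]` from the amino member. C5-O8 forms and C9-O8 breaks, while C3-C5 drops to a single bond and C9-C3 rises to a double bond. The varied group sits on the very atom that loses one bond and gains another.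

What might one look for in such a pair? The forecaster reasoned that the oxygen-oxygen linkage would pull electron density off O8 more strongly than the oxygen-nitrogen linkage. It argued that an oxygen bearing another oxygen would be the better leaving group from C9. The forecaster judged that the attack at C5 would favour neither member. It concluded that the departure from C9 would decide the comparison. The forecaster expected the hydroxy member to have the lower barrier and guessed a size for the gap.

Now to the energies: barriers are counted from the minimum at the reactant end of the path; unless something else is named they are given in electronic energy, in the gas phase, at ωB97M-V/def2-TZVP//B3LYP-D3(BJ)/def2-SVP. As for the direction of the effect, the blind forecast that the hydroxy member would have the lower barrier does not hold: the barrier in electronic energy above the minimum at the reactant end of the path at ωB97M-V/def2-TZVP//B3LYP-D3(BJ)/def2-SVP in the gas phase for the amino member, 46.0 kcal/mol, is lower than that for the hydroxy member, 47.3 kcal/mol. The blind forecast of 2.0 kcal/mol for the gap by which the hydroxy member would lie below the other, both barriers taken in electronic energy above the minimum at the reactant end of the path at ωB97M-V/def2-TZVP//B3LYP-D3(BJ)/def2-SVP in the gas phase, came out 3.3 kcal/mol too large. Side by side, the barrier in electronic energy above the minimum at the reactant end of the path at ωB97M-V/def2-TZVP//B3LYP-D3(BJ)/def2-SVP in the gas phase of the hydroxy member lies 1.3 kcal/mol above that of the amino member.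

Next come the transition states, where four of the five labelled atoms form a ring and C9-O7, a bond that changes only in its computed order, lies outside it. By bond order is meant the Wiberg bond order in the IAO basis, by charge the IAO charge, at B3LYP-D3(BJ)/def2-SVP. The change sits on O8. The bonds to ask about are C5-O8 and C9-O8, along with the carbons at their far ends. The two members are about the same in the share of its change in bond order that C5-O8 has made, the share of its change in bond order that C9-O8 has made, the charge on C5 and the charge on C9, all at the transition state. For the position along the path, the transition state is central in both members.

Now look at O8 itself: the charge on O8 at the transition state of the amino member, -0.31 e, is more negative than that at the transition state of the hydroxy member, -0.24 e. Where the step ends, the reaction energy in electronic energy between the minima at the two ends of the path at ωB97M-V/def2-TZVP//B3LYP-D3(BJ)/def2-SVP in the gas phase for the hydroxy member, 26.8 kcal/mol, is higher than that for the amino member, 25.7 kcal/mol.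

The method that supplied the geometries carries barriers of its own. The hydroxy member has a 47.6 kcal/mol barrier in electronic energy above the minimum at the reactant end of the path at B3LYP-D3(BJ)/def2-SVP in the gas phase for the hydroxy member. The amino member has a 45.9 kcal/mol barrier in electronic energy above the minimum at the reactant end of the path at B3LYP-D3(BJ)/def2-SVP in the gas phase for the amino member.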